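`[CH:1]#[N+:8][CH2-:9].c1ccc(CC[C:5]#[CH:6])cc1>>c1ccc(CC[C:5]2=[CH:6][CH2:9][N:8]=[CH:1]2)cc1`

`[CH:1]#[N+:8][CH2-:9].CC(C)OC[C:5]#[CH:6]>>CC(C)OC[C:5]1=[CH:6][CH2:9][N:8]=[CH:1]1`

The pair shown is made of two reactions of a single class: from left to right as drawn, a 1,3-dipolar cycloaddition of a nitrile ylide to an alkyne each time.

The single change between the two structures is one group: the benzyl member carries a benzyl group where the isopropoxy member carries an isopropoxy group. The left-hand side of each reaction holds two molecules: the nitrile ylide, with its chain of C1, N8 and C9, and a terminal alkyne, with C5 triple-bonded to C6, a hydrogen on C6 and a methylene carbon on C5. The right-hand side of each reaction is one molecule, built on a five-membered ring with one nitrogen in it. In both members C1-C5 forms and C9-C6 forms, and these are the two new bonds of the ring. No bond breaks outright. The triple bond between C5 and C6 is a double bond on the right-hand side, the triple bond between C1 and N8 is a double bond there too, and the formal charges on N8 and C9 are gone. The changed group sits further off, not on a ring atom but on a neighbour of one: on each side of both reactions it is attached to the methylene carbon on C5.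

Gas phase and electronic energy are common to the four reaction energies; at neither level is a structure relaxed again: reactants and products stand as optimised at B3LYP-D3(BJ)/def2-SVP; right-hand side less left-hand side, taken between the separate, relaxed molecules of the two sides: that is either member's reaction energy; a difference of 1.0 kcal/mol or less is too close to call; above that, the lower reaction energy is the more negative or less positive one.

The benzyl member has a reaction energy of -92.8 kcal/mol at B3LYP-D3(BJ)/def2-SVP, the isopropoxy member one of -93.9 kcal/mol; the isopropoxy member's reaction energy is the lower of the two, by 1.1 kcal/mol.

Taken at B3LYP-D3(BJ)/def2-TZVP, the reaction energy is -87.4 kcal/mol in the benzyl member's case and -88.4 kcal/mol in the isopropoxy member's: a difference of 1.0 kcal/mol, too close to call.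

The isopropoxy member's reaction energy less the benzyl member's equals the energy of an exchange on paper, in which the isopropoxy member's reaction runs forwards and the benzyl member's backwards.

As the level changes, the benzyl member's reaction energy shifts by +5.4 kcal/mol, the isopropoxy member's by +5.5 kcal/mol: the difference goes from -1.1 kcal/mol to -1.0 kcal/mol, a change of 0.1 kcal/mol.

In this class, where 175 pairs of 187 reactions are counted, the median shift of a reaction energy is 5.7 kcal/mol in size, the median change of a difference 0.3 kcal/mol; eight in ten differences change by 0.6 kcal/mol or less; of 99 pairs with a lower member at B3LYP-D3(BJ)/def2-SVP, that member is still the lower at B3LYP-D3(BJ)/def2-TZVP in 85, the other one in none, and the call is too close in 14; that count includes this pair.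

If a further pair from the class is to be judged, estimate the difference at B3LYP-D3(BJ)/def2-TZVP by the one at B3LYP-D3(BJ)/def2-SVP; eight times out of ten the two lie within 0.6 kcal/mol; in 85 of the 99 ranked pairs the lower member stays the same; for a single reaction energy the median shift is 5.7 kcal/mol, two times the difference's 0.3 kcal/mol or more; whether either level is right in itself, these counts do not say.

The rule, applied to this pair, misses by 0.1 kcal/mol, within the 0.6 kcal/mol allowed; at B3LYP-D3(BJ)/def2-SVP the lower reaction energy belongs to the isopropoxy member; at B3LYP-D3(BJ)/def2-TZVP the call is too close.

How often such an estimate holds was counted on some computed cases of the class; for further cases it may hold less often.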